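I begin with the groups on the reacting atoms, in the step as drawn: `ClC=[C:3]=[O:1].C[C:6](C)=[C:2]=O>>C[C:6]1(C)/[C:3](=C/Cl)[O:1][C:2]1=O`. Two methyl groups sit on C6. C6 is doubly bonded to C2, and C2 carries its own oxygen. C3 is doubly bonded to O1. The carbon next to C3 carries a chlorine and a hydrogen.

As drawn, from left to right, this step is a [2+2] cycloaddition of two ketenes to a 4-alkylidene beta-lactone (the diketene type).

I commit to the bonds. C6-C3 forms. C2-O1 forms. C6-C2 drops to a single bond. C3-O1 drops to a single bond. The product as drawn has a four-membered ring. In the product C2 bears the ring carbonyl. C3 bears an exocyclic double bond to the chlorine-bearing carbon.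

What would one expect from the structures alone? The forecaster pictured an unsymmetrical, twisted approach. The forecaster reasoned that the two methyl groups would make C6 the nucleophile. It thought the chlorine would make C3 the electrophile. The forecaster judged this pairing well matched. A twisted approach should keep the barrier clear of a forbidden four-center closure. C6 would also become a quaternary center inside a four-membered ring, and that should raise the barrier somewhat. For the overall energy, the forecaster reasoned that trading two cumulene pi bonds for two sigma bonds and a ring carbonyl would pay strongly. The four-membered ring and the exocyclic double bond should take part of that back. The forecaster expected the product to lie clearly below the separated ketenes.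

Now I need a number for the climb. What follows is electronic energy at ωB97M-V/def2-TZVP on geometries from B3LYP-D3(BJ)/def2-SVP in the gas phase wherever nothing else is named, with each barrier counted from the separated molecules. The calculation gives a barrier in electronic energy above the separated molecules at ωB97M-V/def2-TZVP//B3LYP-D3(BJ)/def2-SVP in the gas phase that comes to 9.2 kcal/mol. Concerning the height of the climb, the blind forecast of 26.0 kcal/mol for the barrier in electronic energy above the separated molecules at ωB97M-V/def2-TZVP//B3LYP-D3(BJ)/def2-SVP in the gas phase lies 16.8 kcal/mol over the calculated value.

Next I ask what that zero is. This path offers a second place to start. Started there, the climb comes out as a barrier in electronic energy above the complex of the two partners at ωB97M-V/def2-TZVP//B3LYP-D3(BJ)/def2-SVP in the gas phase that comes to 12.7 kcal/mol.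

I compare the two zeros once more, on the geometry's own method. Counted from the complex of the two partners the barrier in electronic energy at B3LYP-D3(BJ)/def2-SVP in the gas phase is 4.7 kcal/mol higher than counted from the separated molecules. One caution: in a basis of this size each partner borrows the other's basis functions once the two are close, which lowers the complex and the transition state by a few kcal/mol against the separated molecules (basis-set superposition).

Now I hold the geometries still and change the method. The barrier in electronic energy above the separated molecules in the gas phase, always with the saddle point and the minima on both sides as optimised at B3LYP-D3(BJ)/def2-SVP, comes to 8.8 kcal/mol at B3LYP-D3(BJ)/def2-SVP, 13.1 kcal/mol at B3LYP/6-31G(d), 6.8 kcal/mol at B3LYP-D3(BJ)/6-31G(d), 5.1 kcal/mol at PBE0-D3(BJ)/def2-SVP and 9.2 kcal/mol at ωB97M-V/def2-TZVP.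

I take the shifts one at a time, each against the geometry's own method. In electronic energy in the gas phase, the change from B3LYP-D3(BJ)/def2-SVP to B3LYP/6-31G(d)//B3LYP-D3(BJ)/def2-SVP raises the barrier, counted from the separated molecules, by 4.3 kcal/mol. Next, in electronic energy in the gas phase, the change from B3LYP-D3(BJ)/def2-SVP to B3LYP-D3(BJ)/6-31G(d)//B3LYP-D3(BJ)/def2-SVP lowers the barrier, counted from the separated molecules, by 2.0 kcal/mol. Then, in electronic energy in the gas phase, the change from B3LYP-D3(BJ)/def2-SVP to PBE0-D3(BJ)/def2-SVP//B3LYP-D3(BJ)/def2-SVP lowers the barrier, counted from the separated molecules, by 3.7 kcal/mol.

Last comes the medium, with the method held at the geometry's own. Going from the gas phase to a conductor-like polarizable continuum model of acetonitrile at B3LYP-D3(BJ)/def2-SVP, in electronic energy, lowers the barrier, counted from the separated molecules, by 8.4 kcal/mol. Also, going from the gas phase to the SMD (solvation model based on density) continuum model of acetonitrile at B3LYP-D3(BJ)/def2-SVP, in electronic energy, lowers the barrier, counted from the separated molecules, by 8.3 kcal/mol. Now the other solvent. Going from the gas phase to a conductor-like polarizable continuum model of toluene at B3LYP-D3(BJ)/def2-SVP, in electronic energy, lowers the barrier, counted from the separated molecules, by 4.3 kcal/mol. And going from the gas phase to the SMD (solvation model based on density) continuum model of toluene at B3LYP-D3(BJ)/def2-SVP, in electronic energy, lowers the barrier, counted from the separated molecules, by 3.4 kcal/mol.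

Where does the step lead? The calculation ends it with a -38.7 kcal/mol reaction energy in electronic energy between the separate, relaxed molecules of the two sides at ωB97M-V/def2-TZVP//B3LYP-D3(BJ)/def2-SVP in the gas phase. The path itself carries a -35.2 kcal/mol reaction energy in electronic energy between the minima at the two ends of the path at ωB97M-V/def2-TZVP//B3LYP-D3(BJ)/def2-SVP in the gas phase. Beside it stands a -32.7 kcal/mol reaction energy in electronic energy between the minima at the two ends of the path at B3LYP-D3(BJ)/def2-SVP in the gas phase. The blind forecast of -24.0 kcal/mol for the reaction energy in electronic energy between the separate, relaxed molecules of the two sides at ωB97M-V/def2-TZVP//B3LYP-D3(BJ)/def2-SVP in the gas phase lies 14.7 kcal/mol over the calculated value.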